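The cyanomethyl member: `N#CC/[CH:2]=[CH:6]/[CH2:9][B:7](Cl)Cl>>N#CC[C@H:2]([CH:6]=[CH2:9])[B:7](Cl)Cl`. The cyano member: `N#C/[CH:2]=[CH:6]/[CH2:9][B:7](Cl)Cl>>N#C[C@H:2]([CH:6]=[CH2:9])[B:7](Cl)Cl`. Read from left to right, both reactions drawn here are of one class: each is a 1,3-borotropic shift of an allylboron compound.

What stays the same in both reactions is the allyl frame: B7, which carries two chlorine atoms, is bonded to the methylene carbon C9, and C9 is joined to C6, which stands in a trans double bond to C2. In each member the B7-C2 bond forms and the B7-C9 bond breaks. In the same step C6-C2 drops to a single bond and C9-C6 rises to a double bond. The one group that is changed sits on C2, the atom at which the new bond to boron forms: the cyanomethyl member has a methylene carbon between C2 and the cyano group, and in the cyano member the cyano group is bonded to C2 directly. Each product has C2 as a stereocentre, bearing B7, hydrogen, the varied group and a terminal vinyl group made of C6 and C9.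

The energies at both levels rest on the geometries optimised at B3LYP-D3(BJ)/def2-SVP; for either member a barrier is the height above the reactant at its lowest located minimum; a gap is called only where it is larger than 1.0 kcal/mol; the kind of energy and the medium stay the same throughout: electronic energy, in the gas phase. For the cyanomethyl member the barrier at B3LYP/def2-SVP is 27.1 kcal/mol, for the cyano member it is 31.0 kcal/mol: the two lie 3.9 kcal/mol apart, and the cyanomethyl member has the lower barrier. At B3LYP-D3(BJ)/def2-SVP the calculation gives 24.7 kcal/mol for the cyanomethyl member and 29.0 kcal/mol for the cyano member, a gap of 4.3 kcal/mol with the cyanomethyl member as the lower. The change from B3LYP/def2-SVP to B3LYP-D3(BJ)/def2-SVP moves the cyanomethyl member's barrier by -2.4 kcal/mol and the cyano member's by -2.0 kcal/mol; with its sign, as the cyano member's barrier less the cyanomethyl member's, the gap reads +3.9 kcal/mol and then +4.3 kcal/mol: a move of 0.4 kcal/mol. With 130 pairs of 95 reactions of this class counted, a gap moves by 0.6 kcal/mol in the median where a barrier moves by 2.5 kcal/mol (sizes alone), and by 1.1 kcal/mol or less in eight pairs of ten; 90 of the pairs have a gap that is called at B3LYP/def2-SVP: at B3LYP-D3(BJ)/def2-SVP the order is kept in 83 of these, turned round in none and too close to call in 7; this pair is one of those counted. Where a further pair of the class comes in, take the gap at B3LYP/def2-SVP as the estimate of the gap at B3LYP-D3(BJ)/def2-SVP, usually to within 1.1 kcal/mol; against a gap's 0.6 kcal/mol, a barrier's own median move is 2.5 kcal/mol: twice as much or more; how true either level is lies outside these numbers. For this pair the gap's move is 0.4 kcal/mol: within the 1.1 kcal/mol that covers eight cases of ten; the cyanomethyl member has the lower barrier at B3LYP/def2-SVP and at B3LYP-D3(BJ)/def2-SVP alike: the order holds.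

How often such an estimate holds was counted on some computed cases of the class; for further cases it may hold less often.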